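Question: for the step `c1ccc(Oc2ccc[n:9][c:4]2[N:5]=[N+:1]=[N-:6])cc1>>c1ccc(Oc2ccc[n:9]3[n:6][n:1][n:5][c:4]23)cc1`, what does the path look like from the reactant end to the product end, where does its transition state lie, and how high is its barrier?

One bond has to be made, N9-N6, and none has to be broken: N1-N6 and C4-N5 remain bonds between the same atoms on both sides of the arrow. As drawn, from left to right, this step is an azide-tetrazole ring closure.

The reactant, `[N-:6]=[N+:1]=[N:5][c:4]1[n:9]cccc1Oc1ccccc1`, is built on a pyridine ring whose nitrogen is N9. C4 stands next to N9 in that ring and carries the azide chain, three nitrogens in a row: N5 on C4, then N1 with the formal positive charge, then N6 at the end of the chain with the formal negative charge. The ring carbon on the other side of C4 carries a phenoxy group, which is the same on both sides of the arrow. The product, `c1ccc(Oc2ccc[n:9]3[n:6][n:1][n:5][c:4]23)cc1`, holds a five-membered ring fused to the six-membered ring. Its atoms are N9, N6, N1, N5 and C4, and it closes at N9-N6. The product as drawn carries no formal charges.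

What stays open is the shape of the path, the place of the transition state and the height of the barrier. How many stages does the path have? The path has a single stage.

For what comes now, barriers are counted from the minimum at the reactant end of the path; unless something else is named they are given in electronic energy, in the gas phase, at B3LYP-D3(BJ)/def2-SVP. Bond orders are Wiberg bond orders in the IAO basis.

Where on the path does the transition state lie? The transition state comes at 48% of the stretch of the path in which the bonds change, and judged by how far the bond changes have come, the transition state is early.

The bond to look at is N9-N6, between the ring nitrogen N9 and the azide nitrogen N6. 49% into the stretch of the path in which the bonds change, the electronic energy at B3LYP-D3(BJ)/def2-SVP in the gas phase stands at 20.6 kcal/mol above the minimum at the reactant end of the path; N9-N6 is 1.97 Å long (bond order 0.47).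

How high is the barrier? The calculation arrives at a barrier in electronic energy above the minimum at the reactant end of the path at B3LYP-D3(BJ)/def2-SVP in the gas phase that comes to 20.6 kcal/mol. Beside it stands a barrier in electronic energy above the minimum at the reactant end of the path at ωB97M-V/def2-TZVP//B3LYP-D3(BJ)/def2-SVP in the gas phase that comes to 20.3 kcal/mol.

How far along the stretch is N9-N6 half changed? N9-N6 is half changed at 60% of the stretch of the path in which the bonds change.

Staying with N9-N6 and its two atoms N9 and N6, 96% into the stretch of the path in which the bonds change, the electronic energy at B3LYP-D3(BJ)/def2-SVP in the gas phase stands at 6.0 kcal/mol above the minimum at the reactant end of the path; N9-N6 is 1.45 Å long (bond order 1.09).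

At 96% of that stretch the path is not yet at its end: the energy there lies 4.6 kcal/mol above the minimum at the product end of the path. The step has a reaction energy of 1.4 kcal/mol in electronic energy between the minima at the two ends of the path at B3LYP-D3(BJ)/def2-SVP in the gas phase. On the same geometries the more reliable ωB97M-V/def2-TZVP gives this step a reaction energy of -4.2 kcal/mol. In electronic energy the step is therefore downhill, not uphill.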